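Which bonds change in `CC1(C)[C:3](=O)[C:7]1(C)/[N:6]=[N:5]/C>>CC1(C)[C:3](=O)[N:5](C)[N:6]=[C:7]1C`, and how high is the barrier of this step? The bonds change in a ring of four atoms at the saddle point: C3, C7, N6 and N5. Sorted by what happens to the bonds, this step stands with steps that start from one molecule, from a public data set, recomputed at one level, in which likewise a carbon-nitrogen bond forms, a carbon-carbon bond breaks, a carbon-nitrogen single bond becomes a double bond and a nitrogen-nitrogen double bond becomes a single bond. Of a structure only the changing bonds, and which of them have an atom in common, decide on membership; 10 non-hydrogen atoms is the largest member's size.

The reactant is a cyclopropanone. Its three-membered ring is made of the carbonyl carbon C3, the carbon C7 and a third carbon that carries two methyl groups. C3 bears the carbonyl oxygen and has both ring carbons as neighbours. C7 bears a methyl group and the azo group, bonded through N6. The azo group is drawn trans, and its outer nitrogen N5 bears a methyl group. N6 has C7 and N5 as its two neighbours. None of the four reacting atoms bears a hydrogen. N5 stands three bonds from C3, along the path through N6 and C7.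

The step joins these two atoms: N5-C3 forms. C3-C7 breaks, which opens the three-membered ring at the bond between the carbonyl carbon and the azo-bearing carbon. C7-N6 rises to a double bond, and N5-N6 drops to a single bond. The product has a new five-membered ring, in which C3 now bears N5 in place of C7, N5 bears three single bonds, to C3, N6 and its methyl group, and C7, with its methyl group, is doubly bonded to N6.

The two barriers told here count from the minimum at the reactant end of the path; in this class one molecule passes through the saddle point; all at B3LYP-D3(BJ)/def2-SVP in the gas phase, the geometries and harmonic frequencies too. No vibration is ever at rest; what all of them keep at absolute zero is the zero-point energy, and its change enters the barrier. The electronic barrier of this step, 15.0 kcal/mol, becomes 14.2 kcal/mol with zero-point energy: the correction amounts to -0.8 kcal/mol. 31 steps of the class are counted: their median correction is -2.1 kcal/mol, and four of five run from -2.9 kcal/mol to -1.4 kcal/mol; this step's correction lies over that range. The rule to carry over: electronic barrier less 2.1 kcal/mol gives the barrier with zero-point energy, within 0.8 kcal/mol for at least four in five counted steps. On this step the rule predicts 12.9 kcal/mol, the calculation finds 14.2 kcal/mol, 1.3 kcal/mol away, outside the margin.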